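How high is the barrier of this step, and which number should I quote?

Let us start from the drawing: `C[n:5]1[n:2][n:9][c:4](-c2ccccc2F)[n:3]1>>C[N-:5][N+:3]#[C:4]c1ccccc1F.[N:2]#[N:9]`. The ring has five atoms. A methyl group sits on N5, a phenyl ring with fluorine on the carbon next to its point of attachment sits on C4, and N3 lies between those two atoms. The bonds C4-N9 and N5-N2 break, so N2 and N9 leave as dinitrogen while N5, N3 and C4 stay with both groups.

As drawn, from left to right, this step is a loss of dinitrogen from a 2,5-disubstituted tetrazole to a nitrile imine.

What might the climb cost, judging from the structures alone? The forecaster reasoned that breaking two ring bonds in one step would cost the ring's delocalisation energy. It reasoned that both bonds would have to stretch before the triple bond of dinitrogen could develop. The forecaster judged that the methyl group would do little, and that the aryl ring would stabilise the new nitrile imine somewhat. The forecaster argued that losing the delocalisation and forming a charge-separated dipole would be costly, and that dinitrogen would recover much of that cost. It expected the products to end up above the tetrazole, with aryl conjugation keeping the gap from being larger.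

Now for the ground rules. Energies are given in electronic energy at ωB97M-V/def2-TZVP//B3LYP-D3(BJ)/def2-SVP in the gas phase, unless something else is named, and a barrier is counted from the reactant at its lowest located minimum.

On that footing the step needs a barrier in electronic energy above the reactant at its lowest located minimum at ωB97M-V/def2-TZVP//B3LYP-D3(BJ)/def2-SVP in the gas phase that comes to 50.8 kcal/mol. The blind forecast of 44.0 kcal/mol for the barrier in electronic energy above the reactant at its lowest located minimum at ωB97M-V/def2-TZVP//B3LYP-D3(BJ)/def2-SVP in the gas phase lies 6.8 kcal/mol under the calculated value.

The starting point is the next thing to settle, and the path has a minimum of its own at the reactant end. From there the calculation finds a barrier in electronic energy above the minimum at the reactant end of the path at ωB97M-V/def2-TZVP//B3LYP-D3(BJ)/def2-SVP in the gas phase that comes to 50.8 kcal/mol.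

Now keep the geometries fixed and change only the level. The barrier in electronic energy above the reactant at its lowest located minimum in the gas phase, always with the saddle point and the minima on both sides as optimised at B3LYP-D3(BJ)/def2-SVP, comes to 43.0 kcal/mol at B3LYP-D3(BJ)/def2-SVP, 41.9 kcal/mol at B3LYP-D3(BJ)/6-31G(d), 49.2 kcal/mol at PBE0-D3(BJ)/def2-TZVP and 50.8 kcal/mol at ωB97M-V/def2-TZVP. Two of those values can also be read as shifts. Set against B3LYP-D3(BJ)/def2-SVP, PBE0-D3(BJ)/def2-TZVP//B3LYP-D3(BJ)/def2-SVP raises the barrier, counted from the reactant at its lowest located minimum, by 6.2 kcal/mol, both in electronic energy in the gas phase. Next, set against B3LYP-D3(BJ)/def2-SVP, B3LYP-D3(BJ)/6-31G(d)//B3LYP-D3(BJ)/def2-SVP lowers the barrier, counted from the reactant at its lowest located minimum, by 1.1 kcal/mol, both in electronic energy in the gas phase.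

The medium is the last thing we vary, with four continuum treatments to go through. Going from the gas phase to a conductor-like polarizable continuum model of toluene at B3LYP-D3(BJ)/def2-SVP, in electronic energy, raises the barrier, counted from the reactant at its lowest located minimum, by 2.0 kcal/mol. Next, going from the gas phase to the SMD (solvation model based on density) continuum model of toluene at B3LYP-D3(BJ)/def2-SVP, in electronic energy, raises the barrier, counted from the reactant at its lowest located minimum, by 2.9 kcal/mol. Then, going from the gas phase to a conductor-like polarizable continuum model of acetonitrile at B3LYP-D3(BJ)/def2-SVP, in electronic energy, raises the barrier, counted from the reactant at its lowest located minimum, by 3.5 kcal/mol. Finally, going from the gas phase to the SMD (solvation model based on density) continuum model of acetonitrile at B3LYP-D3(BJ)/def2-SVP, in electronic energy, raises the barrier, counted from the reactant at its lowest located minimum, by 4.7 kcal/mol.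

That leaves the place where the step leads. The path closes with a 24.6 kcal/mol reaction energy in electronic energy between the minima at the two ends of the path at ωB97M-V/def2-TZVP//B3LYP-D3(BJ)/def2-SVP in the gas phase. The calculation also has a 23.0 kcal/mol reaction energy in electronic energy between the minima at the two ends of the path at B3LYP-D3(BJ)/def2-SVP in the gas phase. Separation brings a 26.1 kcal/mol reaction energy in electronic energy between the separate, relaxed molecules of the two sides at ωB97M-V/def2-TZVP//B3LYP-D3(BJ)/def2-SVP in the gas phase. The blind forecast of 19.0 kcal/mol for the reaction energy in electronic energy between the separate, relaxed molecules of the two sides at ωB97M-V/def2-TZVP//B3LYP-D3(BJ)/def2-SVP in the gas phase lies 7.1 kcal/mol under the calculated value.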